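Looking at `c1coc([CH2:7][OH:3])n1.C1C[C:1](=[O:4])C1>>c1coc([CH:7]=[O:3])n1.C1C[CH:1]([OH:4])C1`, the forecaster reasoned that C7, H7, C1, O4, H3 and O3 would make up one closed cycle. The step drawn here, read from left to right, is an uncatalysed transfer of two hydrogens from an alcohol to a carbonyl group. Partner A is `[OH:3][CH2:7]c1ncco1`, which bears O3, H3, C7 and H7, and partner B is `[O:4]=[C:1]1CCC1`, which bears C1 and O4.

Let us read the board slowly. C7 sits on the oxazole ring and carries H7 and O3, and O3 carries H3. The ketone ring of partner B has four carbons. C1 carries O4 through a double bond. H7-C7 and O3-H3 break, and H7-C1 and H3-O4 form. C7-O3 rises to a double bond, and C1-O4 drops to a single bond.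

The forecaster reasoned that the step should be costly, because two strong single bonds would be breaking while the new bonds would still be weak at the saddle point. It reasoned that the oxazole ring should make C7 a somewhat better hydride donor than a plain alkyl carbinol, which is probably mistaken, since this ring withdraws electrons from C7. The forecaster thought that the carbonyl carbon of the four-membered ring should be unusually electrophilic, which should favour hydride acceptance at C1. The forecaster concluded that both effects should trim the barrier and that the cost of the bond breaking should remain. With both hydrogens moving in concert, the transition state should be central. The proton passing between two oxygens should stand near its midpoint, and the hydride passing between two carbons should span a longer distance.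

Now we turn to the calculation. What follows is electronic energy at ωB97M-V/def2-TZVP on geometries from B3LYP-D3(BJ)/def2-SVP in the gas phase, with each barrier counted from the complex of the two partners, wherever nothing else is named. We start with the height of the climb, and we write it out method by method. On the geometries optimised at B3LYP-D3(BJ)/def2-SVP, the saddle point's and those of the minima on both sides, the barrier in electronic energy above the complex of the two partners in the gas phase comes to 35.6 kcal/mol at B3LYP-D3(BJ)/def2-SVP, 38.3 kcal/mol at B3LYP/6-31G(d), 32.6 kcal/mol at PBE0-D3(BJ)/def2-SVP, 41.3 kcal/mol at ωB97X-D/6-311+G(d,p) and 41.7 kcal/mol at ωB97M-V/def2-TZVP. The blind forecast of 38.0 kcal/mol for the barrier in electronic energy above the complex of the two partners at ωB97M-V/def2-TZVP//B3LYP-D3(BJ)/def2-SVP in the gas phase was 3.7 kcal/mol too low.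

For the far end of the path the calculation has a reaction energy of 10.0 kcal/mol between the minima at the two ends of the path, in electronic energy at ωB97M-V/def2-TZVP//B3LYP-D3(BJ)/def2-SVP in the gas phase.

Let us pull the two partners apart at the top of the climb and look at each one alone. The electronic distortion energy of partner A at B3LYP-D3(BJ)/def2-SVP in the gas phase, 50.7 kcal/mol, is larger than that of partner B, 16.7 kcal/mol. Beside these costs we write an electronic interaction energy of -43.9 kcal/mol between the two distorted partners at the transition state at B3LYP-D3(BJ)/def2-SVP in the gas phase. For the frontier orbitals of the two partners, the gap from the HOMO of partner A to the LUMO of partner B at B3LYP-D3(BJ)/def2-SVP, 6.2 eV, and the gap from the HOMO of partner B to the LUMO of partner A at B3LYP-D3(BJ)/def2-SVP, 6.4 eV, are about the same.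

The charges are IAO charges and the bond orders are of Wiberg's kind, in the IAO basis, at B3LYP-D3(BJ)/def2-SVP. Turning to charge, partner A has given up 0.18 e of charge at the transition state, and partner B has taken up 0.18 e of charge at the transition state. On the alcohol oxygen we set a charge of -0.54 e on O3 at the reactant end of the path beside a charge of -0.47 e on O3 at the transition state. On the carbonyl oxygen we set a charge of -0.39 e on O4 at the reactant end of the path beside a charge of -0.46 e on O4 at the transition state.

Now H7-C1, the new bond on the carbon side. The optimised structure has H7-C1 at 1.33 Å, on its way to H7-C1 at 1.11 Å at the product end of the path. The blind forecast of 1.40 Å for H7-C1 at the transition state was 0.07 Å too long, which counts as a hit. On the oxygen side we find H3-O4 at 1.19 Å, on its way to H3-O4 at 0.97 Å at the product end of the path. The blind forecast of 1.25 Å for H3-O4 at the transition state was 0.06 Å too long, which counts as a hit.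

The two bonds that break begin as H7-C7 at 1.11 Å at the reactant end of the path and O3-H3 at 0.98 Å. The computed structure at the top has H7-C7 at 1.35 Å at the transition state and O3-H3 at 1.20 Å.

Bond orders are the other way to read the same atoms. The bond order of H7-C1 at the transition state, 0.46, and that of H3-O4, 0.44, are about the same, and the bond order of H7-C7 at the transition state, 0.45, and that of O3-H3, 0.43, are about the same. The two heavy-atom bonds show C7-O3 with a bond order of 1.31 at the transition state and C1-O4 with a bond order of 1.32.

How far along does that put the transition state? On average the four forming and breaking bonds stand at 50% of their change in bond order, with a synchronicity of 0.99 at the transition state. The blind forecast that the transition state would be central holds: the transition state is central.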